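Bonds first, and here is the whole step, a ketone meeting a ruthenium hydride: `C[C@@H]1CC[C:5](=[O:6])[C@@H]2CC[C@@H](C(C)(C)[OH:1])C[C@@]12C.[RuH:8]<-1<-2<-3<-4<-56(<-[c]7(C(C)C)[cH]5[cH]4[c]3([cH]1[cH]72)C)<-[NH2:7]CC[N]6S(C)(=[O:4])=O>>C[C@@H]1CC[C@H:5]([OH:6])[C@@H]2CC[C@@H](C(C)(C)[OH:1])C[C@@]12C.[Ru:8]<-1<-2<-3<-4<-56(<-[c]7([cH]1[cH]2[c]5(C(C)C)[cH]4[cH]73)C)[N](S(C)(=O)=[O:4])CC[NH:7]6`

As the drawing has it, C5-H8 and O6-H7 form, and Ru8-H8 and N7-H7 break. The drawing shows a transfer of two hydrogens, one from ruthenium and one from nitrogen, to a carbonyl group. In the starting complex Ru8 holds cymene and a mesylated ethylenediamine. H8 sits on Ru8 and H7 on N7, and the sulfonyl oxygen O4 belongs to the group on the other nitrogen. The neural network potential OrbMol v2 provided both energies and geometries. The ketone carbon C5 lies in a fused ring system, and the neighbouring ring carries the tertiary alcohol group that holds H1.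

The forecaster was given the drawing, the kind of step, the method and a note on the starting form, but no number. The forecaster pictured H8 passing to C5 while H7 went to O6, all through a ring outside the coordination sphere, with the ketone staying off the metal. It reasoned that the mesyl group tempered the hydride on a less electron-rich metal but helped the unsaturated product, where the sulfonamide nitrogen and N7 can both donate, and it expected cymene to stay fully bound as an electron reservoir and a roof. It took the start for a hydrogen-bonded encounter minimum and judged the ketone a hindered, fairly unactivated dialkyl carbonyl, whose ring-fusion neighbour and methyl group paid a steric cost against cymene and pushed the barrier up, while the remote hydroxyl group played little part. It expected a concerted but asynchronous transfer, with hydride leading and the proton following, perhaps finishing only after the saddle point. For the energy of the step, it reasoned that the new carbon-hydrogen and oxygen-hydrogen bonds almost paid for the lost metal hydride, nitrogen-hydrogen and carbonyl pi bonds, and that a hydrogen bond from the amido product to the new alcohol left the step a little uphill.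

Now for the calculation. OrbMol v2 aims to copy ωB97M-V/def2-TZVPD, and a small network trained at this level on similar steps corrected the electronic energies. At the start and at the end the two drawn molecules form one complex. Counting starts at the starting minimum, in gas-phase electronic energy. The step takes a climb of 23.0 kcal/mol to the saddle point. The start is one located arrangement of the partners, in one conformer, which need not be the lowest. The end lies 2.0 kcal/mol above the start, which leaves 21.0 kcal/mol for the reverse step. The guess of 11.0 kcal/mol for the barrier proved 12.0 kcal/mol too low. On end minus start the forecaster gave 4.0 kcal/mol, which is 2.0 kcal/mol too high. The electronic energies include no zero-point energy, while a hydrogen moves in this step. The remaining steps of the cycle were left out.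

On to the geometry, with H8 as the atom to watch first. The hydride still bridges metal and carbon at the saddle point, nearer to carbon, while the proton is on the move. At the top of the barrier C5-H8 reads 1.25 Å. The guess for C5-H8 at the transition state, 1.55 Å, turned out 0.30 Å too long. Ru8-H8 comes to 1.89 Å at the top of the barrier. For Ru8-H8 at the saddle point the forecast was 1.72 Å, 0.17 Å too short. Then comes H7, travelling from N7 to O6. O6-H7 is 1.30 Å at the top of the barrier, and N7-H7 is 1.19 Å at the top of the barrier. The atoms Ru8, H8, C5, O6, H7 and N7 make up the ring of the transfer. Around that ring, the angle Ru8-H8-C5 is 148° at the top of the barrier, and the angle N7-H7-O6 is 164° at the top of the barrier. For its frame, Ru8-N7 is 2.09 Å at the top of the barrier, and O6-C5 comes to 1.33 Å at the top of the barrier. What about the hydroxyl hydrogen H1 and the sulfonyl oxygen O4? The distance H1···O4 runs from 5.6 Å through 6.0 Å at the top of the barrier to 2.0 Å. No bond lengths are given for the start and the end, as too few were checked. The path runs through to the alcohol, and it is less sure that no ion pair, with the hydride alone moved, lies on the way behind a saddle point of its own.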